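The forecaster could see the drawn step, the bonds that change, the level and the medium; it could see no number of the calculation. The step is `COC(=O)O[c:8]1cc[c:6]([O:9][CH2:11][CH:3]=[CH2:1])[cH:7][cH:4]1>>COC(=O)O[C:8]1=[CH:4][C@@H:7]([CH2:1][CH:3]=[CH2:11])[C:6](=[O:9])C=C1`.

The step drawn here, read from left to right, is a Claisen-type [3,3]-sigmatropic rearrangement of an allyl vinyl or allyl aryl ether, sulfide or amine.

What do the structures show? In the reactant a six-membered carbon ring bears O9 on C6 and the carbonate group, through its own oxygen, on C8, across the ring from C6. O9 also carries the allyl chain of C11, C3 and C1, with a double bond between C3 and C1. In the product C1 is bonded to C7, the ring carbon next to C6, and O9 stands apart from C11. The O9-C11 bond breaks and the C7-C1 bond forms in the same step. C6-O9 rises to a double bond, C11-C3 rises to a double bond, and C3-C1 drops to a single bond. Inside the ring, C7-C6 and C7-C4 drop to single bonds, and C4-C8 rises to a double bond. The product ring keeps two carbon-carbon double bonds.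

How high should the climb be? The forecaster reasoned that the step would cost the ring its benzene character. It reasoned that the boat arrangement of the six reacting atoms would add a further penalty. It expected the carbonate group to have a small effect on the barrier. The forecaster concluded that the barrier would stand well above that of a simple chair rearrangement.

What should the saddle point look like? The forecaster pictured a fairly synchronous shift. It reasoned that O9-C11 would be the shorter of the two distances, since a carbon-oxygen bond was taken to be intrinsically shorter and the ring would only begin to change. It judged that the transition state would be central, given the balance between bond breaking and forming.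

Does a single passage join the two ends? The path runs in one stage, with a single imaginary frequency of 324i cm-1 at the saddle point.

Where does the step end in energy? Here the level is ωB97M-V/def2-TZVP//B3LYP-D3(BJ)/def2-SVP in the gas phase, energies are told in free energy (harmonic, 1 atm) and a barrier is measured from the reactant at its lowest located minimum, save where something else is named. The transition state computed for this step is a boat; the chair lies lower in energy. The step closes with a reaction energy that comes to 7.8 kcal/mol in free energy (harmonic, 1 atm) between the reactant and the product, each at its lowest located minimum at ωB97M-V/def2-TZVP//B3LYP-D3(BJ)/def2-SVP in the gas phase.

How high is the climb? Keeping the structures of the saddle point and of the minima on both sides as B3LYP-D3(BJ)/def2-SVP gave them, the barrier in free energy (harmonic, 1 atm) above the reactant at its lowest located minimum in the gas phase is 35.9 kcal/mol at B3LYP-D3(BJ)/def2-SVP, 43.3 kcal/mol at M06-2X/6-311+G(d,p), 44.9 kcal/mol at M06-2X/def2-TZVP, 44.5 kcal/mol at ωB97X-D/def2-SVP and 43.0 kcal/mol at ωB97M-V/def2-TZVP. The blind forecast of 39.0 kcal/mol for the barrier in free energy (harmonic, 1 atm) above the reactant at its lowest located minimum at ωB97M-V/def2-TZVP//B3LYP-D3(BJ)/def2-SVP in the gas phase lies 4.0 kcal/mol under the calculated value.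

What of the bond that forms? The new bond ends with a C7-C1 distance of 1.57 Å at the product end of the path. On the way there the saddle point shows a C7-C1 distance of 2.28 Å at the transition state. The forecast of 2.25 Å for C7-C1 is 0.03 Å shorter than the calculated value and counts as a hit.

And the bond that breaks? It starts from an O9-C11 distance of 1.42 Å at the reactant end of the path. The saddle point shows an O9-C11 distance of 2.24 Å at the transition state. The forecast of 2.05 Å for O9-C11 is 0.19 Å shorter than the calculated value.

Does charge move at the two ends of the breaking bond? Charges are IAO charges and bond orders are Wiberg bond orders in the IAO basis, at B3LYP-D3(BJ)/def2-SVP. The path starts with O9 with a charge of -0.33 e at the reactant end of the path, and the saddle point holds O9 with a charge of -0.46 e at the transition state. At the other atom the path starts with C11 with a charge of -0.04 e at the reactant end of the path, and the saddle point holds C11 with a charge of -0.16 e at the transition state.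

How far has each bond come? The saddle point holds C7-C1 with a bond order of 0.33 and O9-C11 with a bond order of 0.23. Along the chain and at the oxygen it carries C6-O9 with a bond order of 1.48, C11-C3 with a bond order of 1.55 and C3-C1 with a bond order of 1.42. Inside the carbon ring it carries C7-C6 with a bond order of 1.17, C7-C4 with a bond order of 1.29 and C4-C8 with a bond order of 1.52. C7-C1 stands at 35% of its change in bond order, and O9-C11 stands at 75% of its change in bond order. By this measure the shift is less synchronous than the forecaster pictured. In the motion across the saddle point, C7-C1 makes up 57% of the stretching of the two forming and breaking bonds in the imaginary mode, and O9-C11 makes up 43% of the stretching of the two forming and breaking bonds in the imaginary mode. At the transition state, O9-C11 is further along than C7-C1. The two forming and breaking bonds have made 55% of their change in bond order on average at the transition state. The blind forecast that the transition state would be central holds: the saddle point is central.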